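`c1ccc(C[N+:6]([BH3-:5])=[CH2:3])cc1`

Two bonds are drawn as changing outright: H5-C3 has to form and B5-H5 has to break. Trust nothing until the drawing is in front of you: `c1ccc(C[N+:6]([BH3-:5])=[CH2:3])cc1>>c1ccc(C[N:6]([BH2:5])[CH3:3])cc1`. Read the left side atom by atom. N6 carries a benzyl group, is joined to C3 by a double bond and to B5 by a single one, and bears a formal plus charge. B5 carries H5 and two other hydrogens and bears a formal minus charge. C3 is a methylene end with two hydrogens. Read the right side the same way. C3 now holds the former H5 and two other hydrogens: a methyl group. C3-N6 drops to a single bond, and neither N6 nor B5 bears a formal charge. The benzene ring of the benzyl group carries no label on any atom. H5 therefore has to go from B5 to C3, two atoms that are both bonded to N6 and not to each other.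

As drawn, from left to right, this step is a hydride shift from boron to carbon in the Lewis adduct of a borane and an imine. The step starts from the Lewis adduct of the borane and the imine, and the B-N bond stays; the saddle point and the path are computed here for that adduct alone, in the gas phase.

Before any number, the terms. What follows is electronic energy at B3LYP-D3(BJ)/def2-SVP in the gas phase, with each barrier counted from the minimum at the reactant end of the path, wherever nothing else is named. Bond orders are Wiberg bond orders in the IAO basis. The path runs in one stage.

H5 is the one atom that changes partner as drawn. How high is the barrier that it has to cross on its way from B5 to C3? The calculation finds a barrier that comes to 30.3 kcal/mol above the minimum at the reactant end of the path, in electronic energy at B3LYP-D3(BJ)/def2-SVP in the gas phase. Beside it, the calculation has a barrier that comes to 28.9 kcal/mol above the minimum at the reactant end of the path, in electronic energy at ωB97M-V/def2-TZVP//B3LYP-D3(BJ)/def2-SVP in the gas phase.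

Next, the place. Where does the transition state lie, counted in bond order? At the transition state the two forming and breaking bonds stand, on average, at 10% of their change in bond order; under 40% counts as early and over 60% as late, so it is early; the per cent of the stretch measures something else, the place on the way. And where does it lie on the way along the path? 13% of the stretch of the path in which the bonds change lies before the transition state.

Now H5 itself: what do B5-H5 and H5-C3 measure on the way up? 13% into the stretch of the path in which the bonds change, the electronic energy at B3LYP-D3(BJ)/def2-SVP in the gas phase stands at 30.3 kcal/mol above the minimum at the reactant end of the path; H5-C3 is 2.07 Å long (bond order 0.07), B5-H5 is 1.25 Å long (0.85).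

C3 is the atom to watch next. What do H5-C3 and B5-H5 measure further along? 96% into that stretch the energy stands at 4.2 kcal/mol; H5-C3 is 1.12 Å long (bond order 0.87), B5-H5 is 1.96 Å long (0.05).

The path goes on beyond the point at 96% of that stretch: the energy there is still 34.7 kcal/mol above the minimum at the product end of the path. The calculation gives a reaction energy that comes to -30.5 kcal/mol between the minima at the two ends of the path, in electronic energy at B3LYP-D3(BJ)/def2-SVP in the gas phase.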